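Question: by what path does the acyl azide `CC(C)(C)OC(=O)[CH2:3][C:4](=O)[N:1]=[N+:6]=[N-:5]` lose dinitrogen and become `CC(C)(C)OC(=O)CN=C=O`, and where on that path does the transition state lie?

C3-N1 forms, C3-C4 breaks and N1-N6 breaks: these are the bonds that have to be made and broken. Two other bonds change as well. C4-N1 rises to a double bond, and N6-N5 rises to a triple bond. The labelled reactant `CC(C)(C)OC(=O)[CH2:3][C:4](=O)[N:1]=[N+:6]=[N-:5]` shows where each atom starts. C3 is the methylene carbon, and it stands between the ester carbonyl and C4. C4 is the carbonyl carbon of the azide end and carries the azide group through N1. N6 is the central nitrogen of that group, with the positive formal charge, and N5 is its terminal nitrogen, with the negative one. The labelled product `CC(C)(C)OC(=O)[CH2:3][N:1]=[C:4]=O` shows where the atoms end. C3 is now bound to N1, and N1 is bound to C4, which has kept its oxygen. So C3 moves from C4 to N1, while N6 and N5 leave as `N#N`. The tert-butyl ester group stands on neither list of changing bonds.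

Three questions are open. How high is the barrier? Where on the path does the transition state lie? Do the three bonds that are made and broken change together, or one after the other?

What follows is electronic energy at B3LYP-D3(BJ)/def2-SVP in the gas phase wherever nothing else is named, with each barrier counted from the minimum at the reactant end of the path. Throughout, bond orders are Wiberg bond orders in the IAO basis.

Start on the climb and look at the three atoms that exchange partners, C3, C4 and N1, along with N6, the nitrogen that parts from N1. In the calculation, at 25% of the stretch of the path in which the bonds change the electronic energy at B3LYP-D3(BJ)/def2-SVP in the gas phase is 36.8 kcal/mol above the minimum at the reactant end of the path, with C3-N1 at 2.17 Å (bond order 0.17), C3-C4 at 1.60 Å (0.76), N1-N6 at 1.81 Å (0.47).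

Now the saddle point itself, the place that answers the question of position. In the computed path, the transition state comes at 26% of the stretch of the path in which the bonds change, and judged by how far the bond changes have come, the transition state is early. The climb to this saddle point comes out as a barrier of 36.8 kcal/mol in electronic energy above the minimum at the reactant end of the path at B3LYP-D3(BJ)/def2-SVP in the gas phase, and beside it stands a barrier of 28.4 kcal/mol in electronic energy above the minimum at the reactant end of the path at ωB97M-V/def2-TZVP//B3LYP-D3(BJ)/def2-SVP in the gas phase.

Past the saddle point, the next thing to look at is C3, placed between its old partner C4 and its new partner N1, with N6 still to be followed as well. At 49% of the stretch of the path in which the bonds change the electronic energy at B3LYP-D3(BJ)/def2-SVP in the gas phase is 25.5 kcal/mol above the minimum at the reactant end of the path, with C3-N1 at 1.95 Å (bond order 0.48), C3-C4 at 1.76 Å (0.45), N1-N6 at 2.18 Å (0.09).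

What remains is the question of sequence, which concerns N1-N6 and the two bonds at C3. As for the new bond, along the path C3-N1 lags behind N1-N6. As for the old bond at C3, along the path C3-C4 lags behind N1-N6. The position of each bond on the path can be given in the same terms: N1-N6 reaches half of its change at 17% of the stretch of the path in which the bonds change, C3-C4 reaches half of its change at 46% of that stretch, and C3-N1 reaches half of its change at 51% of that stretch.

One point is left, the overall shape of the path between the azide and its two products. The path runs in one stage.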